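`C[Si](C)(C)[N:2]=[N+:6]=[N-:3].COC[CH:5]=[CH2:1]>>COC[C@H:5]1[N:3]=[N:6][N:2]([Si](C)(C)C)[CH2:1]1`

`C[Si](C)(C)[N:2]=[N+:6]=[N-:3].COC(=O)[CH:5]=[CH2:1]>>COC(=O)[C@@H:5]1[N:3]=[N:6][N:2]([Si](C)(C)C)[CH2:1]1`

Each of the two reactions drawn here, read from left to right, is a 1,3-dipolar cycloaddition of an azide to an alkene.

The single change between the two structures is the group on C5: the methoxymethyl member carries a methoxymethyl group there, a methylene carbon joined to the oxygen of a methyl ether, and the methoxycarbonyl member carries a methyl ester, its carbonyl carbon bonded straight to C5. The azide in both members is trimethylsilyl azide, a chain of three nitrogens: N2 carries the silicon, N6 is the middle nitrogen with the formal plus charge, and N3 is the terminal nitrogen with the formal minus charge. The alkene is allyl methyl ether in the methoxymethyl member and methyl acrylate in the methoxycarbonyl member. Its double bond runs from C1, a bare methylene end, to C5, the carbon holding the group. In both reactions two new bonds form, N2-C1 and N3-C5, and no atom leaves. C1-C5 and N2-N6 each drop to a single bond. The changed group stands directly on an atom that takes a new bond. Each product is a ring of five atoms, N2, N6, N3, C5 and C1, with the silyl group on N2, the varied group on C5, and a double bond between N3 and N6.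

Both members' barriers are counted from the separated molecules; each structure is optimised at B3LYP-D3(BJ)/def2-SVP, and the harmonic frequencies are computed on it at the same level; the level B3LYP-D3(BJ)/def2-SVP and the gas phase hold for every barrier here; a gap is called only where it is larger than 1.0 kcal/mol; for the free energies every molecule counts as an ideal gas at 1 atm and 298.15 K; the free energy, unlike the electronic energy, counts that two separate molecules give up free motion to reach one saddle point.

The methoxymethyl member's barrier stands at 16.6 kcal/mol and the methoxycarbonyl member's at 11.8 kcal/mol in electronic energy; the methoxycarbonyl member's is the lower by 4.8 kcal/mol.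

In free energy the barrier is 30.2 kcal/mol for the methoxymethyl member and 26.6 kcal/mol for the methoxycarbonyl member; the gap is 3.6 kcal/mol, and the lower barrier is the methoxycarbonyl member's.

Going from electronic energy to free energy, the barrier of the methoxymethyl member moves by +13.6 kcal/mol, that of the methoxycarbonyl member by +14.8 kcal/mol; the gap, the methoxycarbonyl member's barrier less the methoxymethyl member's, goes from -4.8 kcal/mol to -3.6 kcal/mol: a move of 1.2 kcal/mol.

With 490 pairs of 505 reactions of this class counted, the sizes of the moves have these medians: 13.8 kcal/mol for a barrier, 0.5 kcal/mol for a gap; for eight of ten gaps the move is 1.0 kcal/mol or less; the order that is called in electronic energy, in 278 pairs, stands in free energy in 222, is turned round in none and is too close to call in 56; this pair is among those counted.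

With a further pair of the class in view, what the gap is in electronic energy serves as the estimate in free energy, and 1.0 kcal/mol is what eight of ten keep within; a barrier by itself moves by 13.8 kcal/mol in the median, at least twice as far as a gap (0.5 kcal/mol); none of these numbers says how accurate the harmonic treatment is.

Worked on this pair: a move of 1.2 kcal/mol, beyond the 1.0 kcal/mol that eight of ten keep; the methoxycarbonyl member has the lower barrier in electronic energy and in free energy alike: the order holds.

How often such an estimate holds was counted on some computed cases of the class; for further cases it may hold less often.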